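What, exactly, happens in these two reactions once every atom has been counted? The first reaction is drawn as `[H]/[C-:5]=[C:1](\[O:4]C)[NH+:13](C)C>>C[OH:4].C[N:13](C)[C:1]#[CH:5]`, and the second reaction as `C[n:7]1[o:3][c:10](=O)[o:2]1>>C[N:7]=[O:3].O=[C:10]=[O:2]`. A sceptic takes neither line on trust until each label has been traced to its atom, so the tracing comes now, one reaction at a time.

Start with what goes in, `[H]/[C-:5]=[C:1](\[O:4]C)[NH+:13](C)C`. Its backbone is two carbons, C5 and C1, joined by a double bond. C5 carries one hydrogen and a formal negative charge. C1 carries two groups: a methoxy group, attached through O4, and a nitrogen, N13, that bears two methyl groups, the hydrogen H13 and a formal positive charge. Plus and minus cancel, so the molecule as a whole is neutral, although two of its atoms are charged as drawn. H13 sits on N13, and O4 stands two bonds away from N13, with C1 between them.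

Now the other side of the line, where two molecules stand: `C[OH:4]` and `C[N:13](C)[C:1]#[CH:5]`. One is methanol: O4 has kept its methyl group and now bears the former H13. The other is an alkyne with a dimethylamino group on C1 and a hydrogen on C5, and no atom of either product is charged as drawn. Are all the atoms still there? Seven heavy atoms go in and seven come out, two of them in methanol and five in the alkyne.

One bond forms and two break, and each can be named. O4-H13 forms. C1-O4 breaks. N13-H13 breaks. In plain terms, H13 passes from N13 to O4, and O4 leaves C1, taking H13 and its methyl group along. C1-C5 rises to a triple bond. N13 stands on C1 at both ends of the line, and C5 keeps its hydrogen. What is there at the end that was absent at the start is a carbon-carbon triple bond and a free molecule of methanol. Four of the five named atoms form a ring at the transition state, and a bond that changes lies outside that ring.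

The level is ωB97M-V/def2-TZVP on geometries from B3LYP-D3(BJ)/def2-SVP in the gas phase throughout; each barrier is counted from the minimum at the reactant end of the path. Temperature 298.15 K; zero-point and thermal terms from a frequency calculation at B3LYP-D3(BJ)/def2-SVP. One molecule goes in and two come out, and the calculation traces that single line from the reactant end. The first reaction's barrier in kcal/mol: electronic energy 27.7; with zero-point energy 23.7; enthalpy 24.1; free energy (harmonic, 1 atm) 23.2; free energy (low modes after Grimme, 1 M) 23.1.

The second reaction starts from a ring, and its drawing deserves the same distrust. What goes in is `C[n:7]1[o:3][c:10](=O)[o:2]1`. Four atoms close the ring: N7, O3, C10 and O2, in that order, with O2 joined back to N7. N7 bears a methyl group, and that group carries every hydrogen of the molecule. C10 bears a further oxygen outside the ring, one that has no label. No formal charge appears anywhere in the drawing.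

Two molecules come out, `C[N:7]=[O:3]` and `O=[C:10]=[O:2]`. One is nitrosomethane, with the methyl group still on N7 and O3 now attached to N7 alone. The other is carbon dioxide, built from C10, O2 and the unlabelled oxygen. Six heavy atoms go in, and three leave in each product.

N7-O2 breaks. C10-O3 breaks. N7-O3 rises to a double bond, and C10-O2 rises to a double bond. The two bonds that break share no atom, and every pair of atoms joined in the products was already joined in the ring. At the transition state the reacting atoms form a ring of four atoms. Again one molecule goes in and two come out, now with the ring gone. The second reaction's barrier in kcal/mol: electronic energy 32.3; with zero-point energy 29.6; enthalpy 30.0; free energy (harmonic, 1 atm) 28.9; free energy (low modes after Grimme, 1 M) 29.0.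

From 1 atm to 1 M neither free-energy barrier moves: in each reaction one species becomes one saddle point. The low modes' treatment after Grimme moves the first reaction's barrier by about 0.0 and the second's by about 0.0 kcal/mol in the last step, apart from the standard state.

Lay the two drawings beside each other and begin with the likenesses, which can be counted. Each reaction begins with one molecule and ends with two. In each, two bonds break. In each, one product is a small neutral molecule that carries oxygen: methanol in the first reaction, carbon dioxide in the second. In each, the transition state has a ring of four atoms.

The differences can be counted just as well, and the list is long. The first reaction starts from an open chain, and the second starts from a ring that is gone at the end. The first reactant has two charged atoms as drawn, and the second reactant has none. One bond forms in the first reaction, and none forms in the second. A hydrogen moves from one atom to another in the first reaction, whereas in the second every hydrogen stays on its carbon. The first reaction ends with a triple bond between two carbons, and the second ends with carbon dioxide and a nitrogen-oxygen double bond. Side by side, one or more of the bonds that form or break in the first reaction end at a hydrogen atom, in the second reaction none does; both start from one molecule and end as more than one; the two are paired because their electronic barriers lie within 5.0 kcal/mol, their heavy atoms within three, they share no molecule and are not of one class.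

In electronic energy the second reaction's barrier is the higher by 4.6 kcal/mol, in free energy (low modes after Grimme, 1 M) by 5.9 kcal/mol: the gap has grown by 1.3 kcal/mol. Zero-point energy gives -1.3, the step to enthalpy 0.0, the step to free energy +0.2 and the last step -0.2 kcal/mol to the first reaction's barrier less the second's: in sum -1.3 kcal/mol, from -4.6 kcal/mol in electronic energy to -5.9 kcal/mol in free energy (low modes after Grimme, 1 M); a plus raises the first reaction's barrier against the second's. Of the four steps zero-point energy moves the gap most; in 81 of every 100 pairs of this kind (a hydrogen at the changing bonds in one reaction alone; both from one molecule to more than one) drawn as this one is, computed alike, in which one step leads at all, the same step leads. With zero-point energy the first reaction's barrier changes by -4.0 and the second reaction's by -2.7 kcal/mol: the lower step, by 1.3 kcal/mol, is the first reaction's.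

N13-H13 is the bond that joins the charged nitrogen N13, the atom that also bears both methyl groups and stands on C1, to its one hydrogen. In the calculation, the first reaction has eleven modes above 2,500 cm-1 in the reactant and ten at the saddle point; the second has three and three; in both the first count equals the number of bonds to hydrogen atoms; the first reaction has one such mode fewer at its saddle point and one bond to hydrogen that breaks, N13-H13; the second reaction has none fewer and none that breaks. For the stretches of those bonds to hydrogen and for everything else, the first reaction's zero-point step has -5.1 from the modes above 2,500 cm-1 and +1.1 kcal/mol from all other modes together, the second's -0.1 and -2.6 kcal/mol: the part of the modes above 2,500 cm-1 is the lower in the first reaction, by 5.0 kcal/mol. Back to our own pair, with methanol split off in the first reaction and carbon dioxide in the second: the zero-point step is the lower where a hydrogen is among the atoms whose bonds form or break, as in 82 of 100 pairs of this kind; here every pair of the kind is counted, whichever step leads, and only the two zero-point steps are compared. The modes above 2,500 cm-1 are the stretches of the bonds to hydrogen; in the first reaction the hydrogen whose bond breaks has no such stretch at the saddle point, and that stretch's zero-point energy comes off the barrier; all other modes together take back 3.7 kcal/mol of the 5.0 kcal/mol that the modes above 2,500 cm-1 put between the two zero-point steps.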